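`COC[C@H:8](C)[C:1](=O)[N:2]=[N+:6]=[N-:9]>>COC[C@H:8](C)[N:2]=[C:1]=O.[N:6]#[N:9]`

`CC[C@@H:8](C)[C:1](=O)[N:2]=[N+:6]=[N-:9]>>CC[C@@H:8](C)[N:2]=[C:1]=O.[N:6]#[N:9]`

Each of the two reactions drawn here, read from left to right, is a Curtius rearrangement.

The two structures differ at one place: the group on C8 is methoxymethyl in the methoxymethyl member and ethyl in the ethyl member. Each reactant is an acyl azide. C1 is a carbonyl carbon, bonded to its oxygen, to C8 and to N2, and the azide chain runs from N2 through N6 to the terminal N9. C8 is a stereocentre that bears a hydrogen, a methyl group, the varied group and C1. In both members three bonds are made or broken: C8-N2 forms, while C8-C1 and N2-N6 break. C1-N2, drawn single in the reactant, rises to a double bond. N6-N9, drawn double in the reactant, is a triple bond in the departing dinitrogen. The varied group sits directly on C8, an atom that gains one bond and loses another; its own bonds stay as drawn, and none of its atoms is a reacting atom. Each member gives two products: dinitrogen, made of N6 and N9, and an isocyanate in which N2 links C8 to C1, and C1 carries its oxygen by a double bond.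

Each structure is the one optimised at B3LYP-D3(BJ)/def2-SVP, whatever the level of its energy; every barrier below is an electronic energy in the gas phase; a gap is called only where it is larger than 1.0 kcal/mol; both members' barriers are counted from the reactant at its lowest located minimum.

At B3LYP-D3(BJ)/def2-SVP the barrier is 35.7 kcal/mol for the methoxymethyl member and 34.0 kcal/mol for the ethyl member: the two lie 1.7 kcal/mol apart, and the ethyl member has the lower barrier.

The barriers at B3LYP-D3(BJ)/def2-TZVP are 30.1 kcal/mol for the methoxymethyl member and 28.5 kcal/mol for the ethyl member; the gap is 1.6 kcal/mol, and the lower barrier is the ethyl member's.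

Between B3LYP-D3(BJ)/def2-SVP and B3LYP-D3(BJ)/def2-TZVP the two barriers move by -5.6 kcal/mol (the methoxymethyl member) and -5.5 kcal/mol (the ethyl member); the ethyl member's barrier less the methoxymethyl member's makes a gap of -1.7 kcal/mol before the change and of -1.6 kcal/mol after, a move of 0.1 kcal/mol.

For the 238 pairs counted in this class, which 183 reactions make up, 5.8 kcal/mol is the median size of a barrier's move and 0.2 kcal/mol that of a gap's; eight of ten gaps move by 0.6 kcal/mol or less; of the 100 pairs with a called gap at B3LYP-D3(BJ)/def2-SVP the order is the same at B3LYP-D3(BJ)/def2-TZVP for 85, the other way round for none and too close to call for 15; the class's count takes in this pair too.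

When a further pair of the class is taken up, what the gap is at B3LYP-D3(BJ)/def2-SVP serves as the estimate at B3LYP-D3(BJ)/def2-TZVP, and eight of ten stay within 0.6 kcal/mol of that; a single barrier is another matter: its median move, 5.8 kcal/mol, is at least twice the gap's, 0.2 kcal/mol; what is counted is what the change of level does to a pair's gap, not the error of either level.

For this pair the gap's move is 0.1 kcal/mol: within the 0.6 kcal/mol that covers eight cases of ten; the pair's order holds: the ethyl member has the lower barrier at B3LYP-D3(BJ)/def2-SVP and at B3LYP-D3(BJ)/def2-TZVP.

How often such an estimate holds was counted on some computed cases of the class; for further cases it may hold less often.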